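Groups at the reacting atoms, read off `CC(=O)N(C)[C:8]1=[CH:6][C@H:5](C)[O:3][C:2](=O)[CH2:7]1>>CC(=O)N(C)[C:8](/[CH:6]=[CH:5]\C)=[CH2:7].O=[C:2]=[O:3]`: C8 carries a nitrogen that bears a methyl group and an acetyl group, C5 carries a methyl group and one hydrogen, and C2 is a carbonyl carbon with its own exocyclic oxygen. As drawn, from left to right, this step is a retro-hetero-Diels-Alder loss of carbon dioxide from a 3,6-dihydro-2-pyranone to a diene.

Note to self on the ring: the reactant is a six-membered cyclic ester, and walking round it gives C2, O3, C5, C6, C8, C7 and back to C2. C2 sits between the ring oxygen O3 and the methylene C7. O3 is the single-bonded ester oxygen, joined on its other side to C5. C5 is the one stereocentre of the molecule. C6 bears one hydrogen and is double-bonded to C8. C7 is a plain methylene with two hydrogens, between the carbonyl carbon and C8. No bond of the amide group changes between the two sides of the reaction.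

Two ring bonds break, C7-C2 and C5-O3. That cuts the ring into two pieces: C2 with O3 and the carbonyl oxygen on one side, the four carbons C7, C8, C6 and C5 on the other. No atom pair gains a bond that it lacked in the reactant. O3-C2 rises to a double bond, and C2 now stands as the carbon of carbon dioxide, doubly bonded to both oxygens. On the carbon side, C8-C6 drops to a single bond, while C7-C8 and C6-C5 each rise to a double bond. New in the diene are a methylene end at C7, the amide nitrogen on the inner diene carbon C8, and a C6-C5 double bond drawn with C8 and the methyl group cis.

Both barriers are electronic energies in the gas phase, counted from the reactant at its lowest located minimum, on geometries from B3LYP-D3(BJ)/def2-SVP. Between M06-2X/def2-TZVP and ωB97M-V/def2-TZVP this step's barrier moves by -1.3 kcal/mol: from 44.2 kcal/mol to 42.9 kcal/mol. In its class, 476 steps computed alike, the same change comes to -1.4 kcal/mol in the median and to between -1.8 kcal/mol and -0.9 kcal/mol in eight of ten: this step lies inside that span. Add the class's median to a barrier at M06-2X/def2-TZVP: in eight of ten or more of these steps the sum lay within 0.5 kcal/mol of the barrier at ωB97M-V/def2-TZVP; on a next step of the class allow for as much. For this step the sum is 42.8 kcal/mol and the barrier at ωB97M-V/def2-TZVP 42.9 kcal/mol: 0.1 kcal/mol apart, within the allowance.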